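First look at the structures: `CC(=O)c1cs[c:6]([N:2]=[N+:7]=[N-:9])[n:4]1>>CC(=O)c1cs[c:6]2[n:2][n:7][n:9][n:4]12`.

The forecaster thought first of the lone pair on N4 reaching out for N9 at the end of the azide. The step drawn here, read from left to right, is an azide-tetrazole ring closure.

Reading the drawing: the starting molecule has one five-membered ring, and the product has two five-membered rings fused together. C6 sits between sulfur and N4 in the ring and carries the azide chain N2, N7, N9. The acetyl group stands on the ring carbon joined to N4. The one new bond in the drawing is N4-N9, and no bond breaks.

Getting there should cost something. The azide would have to rotate away from its preferred orientation and bend before N4 could reach N9. The forecaster reasoned that the acetyl group would drain density from N4 and leave it a poorer nucleophile. It reasoned that the ring sulfur would also lower the basicity of N4. The forecaster argued that both effects would push the barrier up. Counting from the lowest minimum should add a conformational cost.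

For the geometry, N4-N9 at the transition state would lie between the separation of the syn form and the final bond length. The forecaster judged that the azide would be well bent by then. It concluded that the transition state would be central.

Now to the calculated path. Energies are given in free energy (low modes after Grimme, 1 atm) at ωB97M-V/def2-TZVP//B3LYP-D3(BJ)/def2-SVP in the gas phase, unless something else is named, and a barrier is counted from the reactant at its lowest located minimum. The path runs in one stage. For this step the computed profile has a barrier in free energy (low modes after Grimme, 1 atm) above the reactant at its lowest located minimum at ωB97M-V/def2-TZVP//B3LYP-D3(BJ)/def2-SVP in the gas phase that comes to 23.1 kcal/mol. The blind forecast of 27.0 kcal/mol for the barrier in free energy (low modes after Grimme, 1 atm) above the reactant at its lowest located minimum at ωB97M-V/def2-TZVP//B3LYP-D3(BJ)/def2-SVP in the gas phase lies 3.9 kcal/mol over the calculated value. The step comes with a 3.5 kcal/mol reaction energy in free energy (low modes after Grimme, 1 atm) between the separate, relaxed molecules of the two sides at ωB97M-V/def2-TZVP//B3LYP-D3(BJ)/def2-SVP in the gas phase.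

Next, the atoms. Charges are IAO charges and bond orders are Wiberg bond orders in the IAO basis, at B3LYP-D3(BJ)/def2-SVP. The optimised structure has N4-N9 measuring 1.92 Å at the transition state. On that distance, the forecast of 2.05 Å for N4-N9 is 0.13 Å longer than the calculated value and counts as a hit. The comparison point is N4-N9 measuring 1.35 Å at the product end of the path.

Charges on the two reacting nitrogens come next. The ring nitrogen shows -0.33 e on N4 at the reactant end of the path beside -0.21 e on N4 at the transition state. The azide end shows -0.11 e on N9 at the reactant end of the path beside -0.05 e on N9 at the transition state.

How far have the bonds come? For the forming bond the structure shows a bond order of 0.50 for N4-N9, and N4-N9 has made 40% of its change in bond order. Around it stand a bond order of 1.25 for C6-N2, a bond order of 2.07 for N7-N9 and a bond order of 1.46 for C6-N4. As to the look of the transition state, the blind forecast that the transition state would be central holds: the saddle point is central.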